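In `C[S@:6](=[O:3])[S:2][CH2:4]c1ccc(F)cc1` the sulfur S6 carries a methyl group and the oxygen O3, and it is bonded to a second sulfur, S2. S2 is bonded in turn to C4, a methylene carbon that bears a para-fluorophenyl ring and the hydrogen H4.

What do these atoms become? The step as drawn is `C[S@:6](=[O:3])[S:2][CH2:4]c1ccc(F)cc1>>C[S:6][OH:3].Fc1ccc([CH:4]=[S:2])cc1`. The step drawn here, read from left to right, is a syn elimination of a thiosulfinate over five centres, giving a thiocarbonyl compound and a sulfenic acid.

Which bonds change? Reading across the arrow, H4-O3 forms, while H4-C4 and S2-S6 break. On the right-hand side, C4-S2 rises to a double bond and S6-O3 drops to a single bond. At the saddle point the reacting atoms form a ring of five atoms. That saddle point and the minima on both sides were optimised at B3LYP-D3(BJ)/def2-SVP; every other level here is a single point on those geometries.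

How high is the barrier, and how far does its value differ from level to level? Barriers are counted from the reactant at its lowest located minimum; unless something else is named they are given in electronic energy, in the gas phase, at B3LYP-D3(BJ)/def2-SVP. At the level of the geometries, the step has a barrier in electronic energy above the reactant at its lowest located minimum at B3LYP-D3(BJ)/def2-SVP in the gas phase that comes to 15.4 kcal/mol.

What do the single points give? The first keeps the basis set and shows a barrier in electronic energy above the reactant at its lowest located minimum at B3LYP/def2-SVP//B3LYP-D3(BJ)/def2-SVP in the gas phase that comes to 13.4 kcal/mol. Moving to another basis set, the calculation arrives at a barrier in electronic energy above the reactant at its lowest located minimum at B3LYP-D3(BJ)/def2-TZVP//B3LYP-D3(BJ)/def2-SVP in the gas phase that comes to 22.7 kcal/mol. A second functional on that basis set gives a barrier in electronic energy above the reactant at its lowest located minimum at PBE0-D3(BJ)/def2-TZVP//B3LYP-D3(BJ)/def2-SVP in the gas phase that comes to 22.5 kcal/mol. The last single point changes functional and basis set alike and yields a barrier in electronic energy above the reactant at its lowest located minimum at ωB97X-D/6-311+G(d,p)//B3LYP-D3(BJ)/def2-SVP in the gas phase that comes to 22.5 kcal/mol.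

Where do the separate products, `CSO` and `Fc1ccc(C=S)cc1`, lie relative to the starting molecule? The level of the geometries has a reaction energy in electronic energy between the separate, relaxed molecules of the two sides at B3LYP-D3(BJ)/def2-SVP in the gas phase that comes to 12.2 kcal/mol. Beside it stands a reaction energy in electronic energy between the separate, relaxed molecules of the two sides at B3LYP/def2-SVP//B3LYP-D3(BJ)/def2-SVP in the gas phase that comes to 3.9 kcal/mol. In the same sequence come a reaction energy in electronic energy between the separate, relaxed molecules of the two sides at B3LYP-D3(BJ)/def2-TZVP//B3LYP-D3(BJ)/def2-SVP in the gas phase that comes to 19.4 kcal/mol, and then a reaction energy in electronic energy between the separate, relaxed molecules of the two sides at PBE0-D3(BJ)/def2-TZVP//B3LYP-D3(BJ)/def2-SVP in the gas phase that comes to 22.9 kcal/mol. The final value is a reaction energy in electronic energy between the separate, relaxed molecules of the two sides at ωB97X-D/6-311+G(d,p)//B3LYP-D3(BJ)/def2-SVP in the gas phase that comes to 9.7 kcal/mol.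

What separates each barrier from the one at the level of the geometries? Taking the levels in the same sequence, from B3LYP-D3(BJ)/def2-SVP to B3LYP/def2-SVP//B3LYP-D3(BJ)/def2-SVP the barrier, counted from the reactant at its lowest located minimum, falls by 2.0 kcal/mol; both barriers are in electronic energy in the gas phase. For the second single point, from B3LYP-D3(BJ)/def2-SVP to B3LYP-D3(BJ)/def2-TZVP//B3LYP-D3(BJ)/def2-SVP the barrier, counted from the reactant at its lowest located minimum, rises by 7.3 kcal/mol; both barriers are in electronic energy in the gas phase. For the third, from B3LYP-D3(BJ)/def2-SVP to PBE0-D3(BJ)/def2-TZVP//B3LYP-D3(BJ)/def2-SVP the barrier, counted from the reactant at its lowest located minimum, rises by 7.1 kcal/mol; both barriers are in electronic energy in the gas phase. For the fourth, from B3LYP-D3(BJ)/def2-SVP to ωB97X-D/6-311+G(d,p)//B3LYP-D3(BJ)/def2-SVP the barrier, counted from the reactant at its lowest located minimum, rises by 7.1 kcal/mol; both barriers are in electronic energy in the gas phase. Outside that comparison, ωB97M-V/def2-TZVP, which benchmarks usually find more accurate, gives this step a barrier of 26.4 kcal/mol and a reaction energy of +18.4 kcal/mol on the same geometries.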